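`c1c[n:9][c:4]([N:7]=[N+:6]=[N-:2])cc1C1OCCO1`

Start with the drawing, at the atoms that react. On C4 of a pyridine ring sits an azide group, a chain of three nitrogens: N7 is bonded to C4, N6 stands in the middle with a formal plus charge, and N2 stands at the end with a formal minus charge. Right beside C4 in the ring is the ring nitrogen N9, which carries no group and no hydrogen. On the other side of C4 lies a ring carbon with a hydrogen on it. The next ring carbon along holds a cyclic acetal, a dioxolane ring joined through the carbon that stands between its two oxygens. None of the reacting atoms carries this acetal. The starting material is `[N-]=[N+]=Nc1cc(C2OCCO2)ccn1`, or with the reacting atoms labelled, `c1c[n:9][c:4]([N:7]=[N+:6]=[N-:2])cc1C1OCCO1`.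

The reaction takes place inside this one molecule, with no partner and nothing lost: `c1c[n:9][c:4]([N:7]=[N+:6]=[N-:2])cc1C1OCCO1>>c1c[n:9]2[n:2][n:6][n:7][c:4]2cc1C1OCCO1`. The end of the azide bonds to the ring nitrogen: N9-N2 forms, the one new bond of the step, and no bond breaks as drawn. C4-N7, a single bond in the drawn azide, gains double-bond character.

The product is `c1c[n:9]2[n:2][n:6][n:7][c:4]2cc1C1OCCO1`. The chain of three nitrogens is now part of a new ring. That ring has five atoms, four nitrogens and one carbon: a tetrazole, fused to the old six-membered ring. The two rings share N9 and C4, so N9 now has three bonds to ring atoms. The plus and minus charges of the azide are gone from the drawing. The dioxolane ring comes through untouched on its same ring carbon, outside the tetrazole, with the one ring carbon and its hydrogen still between it and C4.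

57 reactions that we have computed ourselves make up a card of this reaction's class: each, as drawn, an azide-tetrazole ring closure, each with a path that joins its two ends; all of them start from a 2-azidopyridine with a group at position 4. At ωB97M-V/def2-TZVP//B3LYP-D3(BJ)/def2-SVP in the gas phase, all energies are electronic; a barrier counts from the minimum at the reactant end of the path. The card's median barrier is 20.1 kcal/mol, and eight of ten of its barriers lie between 19.7 kcal/mol and 20.4 kcal/mol. With each member left out in turn, the median of the others misses its barrier by 0.2 kcal/mol on the mean and comes within two kcal/mol for 100% of them. This reaction's own estimate, made without it, is 20.1 kcal/mol. Its calculated barrier is 20.0 kcal/mol. Against the card's middle eight tenths this barrier lies inside the span. The estimate is 0.1 kcal/mol too high; this miss is about as large as the card's mean error, 0.2 kcal/mol. At the saddle point, for N9-N2 the card's middle eight tenths run from 1.97 Å to 1.99 Å, the card's estimate is 1.98 Å, the calculated length 1.99 Å. As judged by how far its bonds have changed, the saddle point is early.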